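What stands at the reactant end, where every bond is still as drawn? The reactant is `C[CH:2](NC(O)[CH:4]=[CH2:1])[OH:8]`. C2 carries a methyl group, the nitrogen, the hydrogen H2 and the hydroxyl oxygen O8, and O8 in turn carries H8. Beyond the nitrogen comes a carbon with its own hydroxyl group, and on that carbon hangs the vinyl group, C4 doubly bonded to the terminal C1. The product is `C[C:2](NC(O)[CH2:4][CH3:1])=[O:8]`.

Setting the two drawings side by side tells which bonds are involved. H2 leaves C2 and ends on C4: C2-H2 breaks and C4-H2 forms. H8 leaves O8 and ends on C1: O8-H8 breaks and C1-H8 forms. C2-O8 rises to a double bond, and C4-C1 drops to a single bond. So two hydrogens cross from one end of the molecule to the vinyl group, and an ethyl group and an amide carbonyl remain. At the transition state the reacting atoms C2, H2, C4, C1, H8 and O8 form a ring of six atoms.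

A drawing says nothing about the course of all this, and a sceptic has to ask. Does the path run through a resting place between the two transfers? Where on the path does the transition state lie? How far has each hydrogen travelled there? How high is the barrier?

Two conventions are needed to read any answer. On the bonds, bond orders are Wiberg bond orders in the IAO basis. On the energies, what follows is electronic energy at B3LYP-D3(BJ)/def2-SVP in the gas phase wherever nothing else is named, with each barrier counted from the minimum at the reactant end of the path.

The place to begin is the start of the stretch, and the things to look at are the distances from H2 to C4 and from H8 to C1, set against the bonds these hydrogens still hold. In the calculation, at 2% of the stretch of the path in which the bonds change the electronic energy at B3LYP-D3(BJ)/def2-SVP in the gas phase is 22.7 kcal/mol above the minimum at the reactant end of the path, with C4-H2 at 1.86 Å (bond order 0.05), C1-H8 at 1.81 Å (0.07), C2-H2 at 1.11 Å (0.87), O8-H8 at 0.98 Å (0.79).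

Next, the matter of a resting place. The computed path settles it: the path runs in one stage.

Then the position of the top. According to the calculation, the transition state lies at 49% of the stretch of the path in which the bonds change. Counted in bond changes, judged by how far the bond changes have come, the transition state is central.

What of the hydrogen H8, caught there between its old partner and its new one? By the bond orders, O8-H8 and C1-H8 are about equally far along at the transition state.

Beyond the top, the question is where the two hydrogens stand on the way down, and what remains of their bonds to C2 and O8. On the product side, at 75% of the stretch of the path in which the bonds change the electronic energy at B3LYP-D3(BJ)/def2-SVP in the gas phase is 21.7 kcal/mol above the minimum at the reactant end of the path, with C4-H2 at 1.14 Å (bond order 0.81), C1-H8 at 1.10 Å (0.83), C2-H2 at 1.62 Å (0.13), O8-H8 at 1.59 Å (0.11).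

That leaves the height. The top of this path corresponds to a barrier of 47.1 kcal/mol in electronic energy above the minimum at the reactant end of the path at B3LYP-D3(BJ)/def2-SVP in the gas phase. How does the figure come out with a second functional on the same geometries? A single-point evaluation yields a barrier of 52.3 kcal/mol in electronic energy above the minimum at the reactant end of the path at ωB97M-V/def2-TZVP//B3LYP-D3(BJ)/def2-SVP in the gas phase.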